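`C[S@@:2](=O)[O:7][CH2:6][C:8]#[C:5]c1c(F)c(F)c(F)c(F)c1F>>C[S@@:2](=O)(=[O:7])[C:5](c1c(F)c(F)c(F)c(F)c1F)=[C:8]=[CH2:6]`

`C[S@@:2](=O)[O:7][CH2:6][C:8]#[C:5]c1cccc(Cl)c1>>C[S@@:2](=O)(=[O:7])[C:5](c1cccc(Cl)c1)=[C:8]=[CH2:6]`

Read from left to right, both reactions drawn here are of one class: each is a [2,3] rearrangement of a propargyl sulfinate to an allenyl sulfone.

Both reactions share one reacting framework: sulfur S2 carries a methyl group and a terminal oxygen and is joined through O7 to the methylene carbon C6, C6 is bonded to C8, and C8 is triply bonded to C5. The pentafluorophenyl member and the 3-chlorophenyl member are therefore both propargyl sulfinates, each with an aryl ring on the alkyne carbon C5. In both reactions, the new bond C5-S2 forms and C6-O7 breaks, so S2 ends up on C5 and leaves C6 a terminal methylene. As drawn, C5-C8 drops from a triple to a double bond, C8-C6 rises to a double bond, and O7-S2 rises to a double bond. Each product is an allenyl sulfone: C6, C8 and C5 make up the allene chain, and C5 bears the aryl ring and the sulfone sulfur S2, which holds the methyl group and two oxygens, one of them O7. The one group that is changed is the aryl ring. In the pentafluorophenyl member, fluorine occupies all five free ring positions; in the 3-chlorophenyl member, one chlorine stands at the meta position and hydrogen occupies the other four. In both members the ring is bonded directly to C5, an atom that gains a bond.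

Two barriers that lie 1.0 kcal/mol or less apart count as too close to call; no structure is optimised anew for either level: the geometries are those of B3LYP-D3(BJ)/def2-SVP; all barriers here are electronic energies in the gas phase; a barrier means, for both members, the height above the reactant at its lowest located minimum.

The barriers at B3LYP/def2-SVP are 39.3 kcal/mol for the pentafluorophenyl member and 37.5 kcal/mol for the 3-chlorophenyl member; the gap is 1.8 kcal/mol, and the lower barrier is the 3-chlorophenyl member's.

For the pentafluorophenyl member the barrier at B3LYP-D3(BJ)/def2-SVP is 35.6 kcal/mol, for the 3-chlorophenyl member it is 33.4 kcal/mol; the gap is 2.2 kcal/mol, and the lower barrier is the 3-chlorophenyl member's.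

With the change of level the pentafluorophenyl member's barrier moves by -3.7 kcal/mol and the 3-chlorophenyl member's by -4.1 kcal/mol; taken as the 3-chlorophenyl member's barrier less the pentafluorophenyl member's, the gap is -1.8 kcal/mol at B3LYP/def2-SVP and -2.2 kcal/mol at B3LYP-D3(BJ)/def2-SVP, a move of 0.4 kcal/mol.

With 39 pairs of 33 reactions of this class counted, the sizes of the moves have these medians: 2.5 kcal/mol for a barrier, 0.2 kcal/mol for a gap; for eight of ten gaps the move is 0.7 kcal/mol or less; counted over the 13 pairs whose gap is called at B3LYP/def2-SVP: the same order at B3LYP-D3(BJ)/def2-SVP in 11, the other order in none, too close to call in 2; the count takes in this pair too.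

If a further pair of this class is in question, the gap at B3LYP/def2-SVP carries over to B3LYP-D3(BJ)/def2-SVP as it is, within 0.7 kcal/mol in eight cases of ten; a barrier by itself moves by 2.5 kcal/mol in the median, at least twice as far as a gap (0.2 kcal/mol); these numbers are on the change of level alone, not on how true either level is.

The gap of this pair moves by 0.4 kcal/mol, which lies within the 0.7 kcal/mol that covers eight cases of ten; the pair's order holds: the 3-chlorophenyl member has the lower barrier at B3LYP/def2-SVP and at B3LYP-D3(BJ)/def2-SVP.

How often such an estimate holds was counted on some computed cases of the class; for further cases it may hold less often.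

The def2-SVP basis is too small for the bonds of oxidised sulfur. On the same geometries the more reliable ωB97M-V/def2-TZVP gives barriers of 28.0 kcal/mol for the pentafluorophenyl member and 27.9 kcal/mol for the 3-chlorophenyl member. By those values the two barriers are too close to rank.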